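What sits on or next to the reacting atoms in `CC(C)(C)[CH:4]=[C:2]=O.COC=[C:5]=[O:3]>>CO/C=[C:5]1\[C@@H:4](C(C)(C)C)[C:2](=O)[O:3]1`?

As drawn, from left to right, this step is a [2+2] cycloaddition of two ketenes to a 4-alkylidene beta-lactone (the diketene type).

What is each molecule on the left? The left-hand partner, `CC(C)(C)[CH:4]=[C:2]=O`, has a tert-butyl group and one hydrogen on C4, its substituted end. C4 is joined by a double bond to C2, the central carbon of this ketene. The right-hand partner, `COC=[C:5]=[O:3]`, is also a ketene. Its reacting atoms are the central carbon C5 and the terminal oxygen O3, joined by a double bond. A methoxy group stands on the carbon next to C5, and that carbon carries no label.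

Which bonds are new on the product side? Two bonds form. C4-C5 joins the substituted end of the tert-butyl ketene to the central carbon of the methoxy ketene. C2-O3 joins the central carbon of the tert-butyl ketene to the oxygen of the methoxy ketene.

Which bonds are gone? No bond is lost outright, but two double bonds are. C4-C2 drops to a single bond, and C5-O3 drops to a single bond.

What stands on the right? One molecule, `CO/C=[C:5]1/[O:3][C:2](=O)[C@@H:4]1C(C)(C)C`, is built on a four-membered ring of C4, C5, O3 and C2. The methoxy-bearing carbon lies outside this ring, double-bonded to C5. C4 is drawn as a stereocentre, with the tert-butyl group on it.

Throughout this class two molecules become one; the two reaction energies told here are taken between the separate, relaxed molecules of the two sides, as the product side's energy less the reactant side's; everything here is at B3LYP-D3(BJ)/def2-SVP in the gas phase, the geometries and harmonic frequencies too; 298.15 K, every species an ideal gas at 1 atm. This step's reaction energy is -41.8 kcal/mol in electronic energy and -23.6 kcal/mol in free energy: a correction of +18.2 kcal/mol. The entropy term alone comes to +14.7 kcal/mol: the product is one molecule where two moved and turned freely, and that motion is now vibration; the rest of the correction, +3.5 kcal/mol, is zero-point energy and thermal enthalpy. Whatever the class, over 22,021 computed steps in which two molecules become one, the largest with 28 non-hydrogen atoms, +18.1 kcal/mol is the median correction, and from +16.1 kcal/mol to +19.7 kcal/mol lie four in five; where no class is known, add 18.1 kcal/mol to the electronic reaction energy and keep a margin of 2.0 kcal/mol. The margin is too narrow for some kinds of joining, though, whose correction is only about 15 kcal/mol. Narrowed to this class (134 counted steps) the median correction is +17.4 kcal/mol and four in five fall between +16.9 kcal/mol and +18.1 kcal/mol; the step told here stands over that range. For a further step of the class: add 17.4 kcal/mol to its electronic reaction energy to obtain the one in free energy; margin 0.7 kcal/mol, that range's farthest reach from its median; a margin here is on the correction alone, not on the reaction energy's own accuracy. For this step the coarser estimate is -23.7 kcal/mol, the computed value -23.6 kcal/mol: 0.1 kcal/mol away, inside the coarser rule's margin of 2.0 kcal/mol. By the class's median, -41.8 kcal/mol plus 17.4 kcal/mol, the estimate for this step is -24.4 kcal/mol: a gap of 0.8 kcal/mol to the computed -23.6 kcal/mol, outside the class's margin of 0.7 kcal/mol; of the two the rule by the count of molecules lands nearer.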